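Start with the groups around the reacting atoms. In `C=C/[CH:9]=[N+:5](/C)[O-:1]` the carbon C9 carries a vinyl group and a hydrogen, N5 carries a methyl group and a formal positive charge, and O1 carries the negative charge. In `C[C:6]([N+](=O)[O-])=[CH2:7]` the carbon C6 bears both a methyl group and the nitro group, while C7 is a plain methylene end. The product `C=C[C@H:9]1[N:5](C)[O:1][CH2:7][C@@:6]1(C)[N+](=O)[O-]` has a five-membered ring. To get there, C9-C6 forms and O1-C7 forms, C9-N5 drops to a single bond and C6-C7 drops to a single bond. The reacting atoms form a ring of five atoms at the transition state, and the approach is exo.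

How high is the climb to that saddle point, and how does the answer depend on which quantity is quoted? A convention comes before any value: barriers are counted from the separated molecules; unless something else is named they are given in electronic energy, in the gas phase, at ωB97M-V/def2-TZVP//B3LYP-D3(BJ)/def2-SVP. On that footing the cycloaddition shows a 10.5 kcal/mol barrier in electronic energy above the separated molecules at ωB97M-V/def2-TZVP//B3LYP-D3(BJ)/def2-SVP in the gas phase.

Now the kinds of energy, one after another. With vibrations at their ground level counted in, the calculation has a 12.0 kcal/mol barrier in electronic energy with zero-point energy above the separated molecules at ωB97M-V/def2-TZVP//B3LYP-D3(BJ)/def2-SVP in the gas phase. The enthalpy of activation is the heat content of the transition state minus that of the starting materials, thermal energy included. For this pair it comes out as an 11.4 kcal/mol barrier in enthalpy above the separated molecules at ωB97M-V/def2-TZVP//B3LYP-D3(BJ)/def2-SVP in the gas phase. What happens on the way to free energy? At the geometry's own level, going from electronic energy to free energy (harmonic, 1 atm) at B3LYP-D3(BJ)/def2-SVP in the gas phase raises the barrier, counted from the separated molecules, by 15.2 kcal/mol. The saddle point then stands at a 25.7 kcal/mol barrier in free energy (harmonic, 1 atm) above the separated molecules at ωB97M-V/def2-TZVP//B3LYP-D3(BJ)/def2-SVP in the gas phase. Treating the soft vibrations differently yields a 25.8 kcal/mol barrier in free energy (low modes after Grimme, 1 atm) above the separated molecules at ωB97M-V/def2-TZVP//B3LYP-D3(BJ)/def2-SVP in the gas phase. Changing the standard state leaves a 23.8 kcal/mol barrier in free energy (harmonic, 1 M) above the separated molecules at ωB97M-V/def2-TZVP//B3LYP-D3(BJ)/def2-SVP in the gas phase, and with both changes made the computed value is a 23.9 kcal/mol barrier in free energy (low modes after Grimme, 1 M) above the separated molecules at ωB97M-V/def2-TZVP//B3LYP-D3(BJ)/def2-SVP in the gas phase.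

What do other levels make of the same geometries? Side by side, with the saddle point and the minima on both sides kept as optimised at B3LYP-D3(BJ)/def2-SVP, the barrier in electronic energy above the separated molecules in the gas phase comes to 6.1 kcal/mol at B3LYP-D3(BJ)/def2-SVP, 12.0 kcal/mol at B3LYP-D3(BJ)/def2-TZVP, 4.6 kcal/mol at PBE0-D3(BJ)/def2-SVP, 11.1 kcal/mol at ωB97X-D/6-311+G(d,p) and 10.5 kcal/mol at ωB97M-V/def2-TZVP. Each can be read against the level of the geometry. For the same functional, set against B3LYP-D3(BJ)/def2-SVP, B3LYP-D3(BJ)/def2-TZVP//B3LYP-D3(BJ)/def2-SVP raises the barrier, counted from the separated molecules, by 5.9 kcal/mol, both in electronic energy in the gas phase. For another functional, set against B3LYP-D3(BJ)/def2-SVP, PBE0-D3(BJ)/def2-SVP//B3LYP-D3(BJ)/def2-SVP lowers the barrier, counted from the separated molecules, by 1.5 kcal/mol, both in electronic energy in the gas phase. For the remaining one, set against B3LYP-D3(BJ)/def2-SVP, ωB97X-D/6-311+G(d,p)//B3LYP-D3(BJ)/def2-SVP raises the barrier, counted from the separated molecules, by 4.9 kcal/mol, both in electronic energy in the gas phase.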